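Student: When phenyldiazomethane meets trifluoropropyne, which of the two ways of closing the ring has the lower computed barrier?

Tutor: Let us begin with what the drawings show. The dipole is `c1ccc([CH:1]=[N+:4]=[N-:9])cc1`. Its carbon end C1 carries a phenyl ring and a hydrogen, the middle atom N4 bears the formal positive charge, and the terminal N9 bears the formal negative one. The alkyne is `FC(F)(F)[C:7]#[CH:2]`. Here C7 carries the trifluoromethyl group, while C2 carries only a hydrogen. The two ends of the dipole, C1 and N9, each bond to one alkyne carbon, and the reacting atoms form a ring of five atoms at the transition state.

That leaves a fork. On the substituted carbon at carbon path, C1-C7 forms and N9-C2 forms, which gives `FC(F)(F)[C:7]1=[CH:2][N:9]=[N:4][C@@H:1]1c1ccccc1`; phenyl and trifluoromethyl then stand on neighbouring ring carbons. On the substituted carbon at nitrogen path, C1-C2 forms and N9-C7 forms, which gives `FC(F)(F)C1=C[C@@H](c2ccccc2)N=N1`; now the trifluoromethyl-bearing carbon is attached to nitrogen.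

A forecaster who saw only the structures reasoned as follows. The forecaster thought that C1 would be the nucleophilic end of the dipole. It reasoned that C2 should be the electrophilic alkyne carbon, since negative charge arriving at C7 would lie next to the trifluoromethyl group. The forecaster argued that phenyl and trifluoromethyl would get in each other's way when C1 approaches C7. The forecaster expected that the substituted carbon at nitrogen path would have the lower barrier.

A word on convention: unless something else is named, an energy here is an electronic energy at ωB97M-V/def2-TZVP on geometries from B3LYP-D3(BJ)/def2-SVP in the gas phase, and a barrier is counted from the separated molecules. On the two barriers, the blind forecast that the substituted carbon at nitrogen path would have the lower barrier does not hold: the barrier in electronic energy above the separated molecules at ωB97M-V/def2-TZVP//B3LYP-D3(BJ)/def2-SVP in the gas phase on the substituted carbon at nitrogen path, 11.2 kcal/mol, and that on the substituted carbon at carbon path, 10.2 kcal/mol, are about the same. Set side by side, the barrier in electronic energy above the separated molecules at ωB97M-V/def2-TZVP//B3LYP-D3(BJ)/def2-SVP in the gas phase of the substituted carbon at carbon path and that of the substituted carbon at nitrogen path lie 1.0 kcal/mol apart, which counts as about the same. The calculation's verdict is that the substituted carbon at carbon path and the substituted carbon at nitrogen path lie too close to name a winner.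

Next, what do the two saddle points look like? For that we need a yardstick: bond orders are Wiberg bond orders in the IAO basis, at B3LYP-D3(BJ)/def2-SVP. On the substituted carbon at carbon path, C1-C7 has made 27% of its change in bond order at the transition state of the substituted carbon at carbon path, and N9-C2 has made 24% of its change in bond order. In the calculation, C1-C7 and N9-C2 are about equally far along at the transition state of the substituted carbon at carbon path. On the other path, C1-C2 has made 29% of its change in bond order at the transition state of the substituted carbon at nitrogen path, and N9-C7 has made 21% of its change in bond order. Averaged over the forming bonds, the mean share of their change in bond order that the two forming bonds have made at the transition state of the substituted carbon at nitrogen path, 25%, and that at the transition state of the substituted carbon at carbon path, 25%, are about the same. As for position along the path, the transition state is early in both paths. One measure does set them apart: the synchronicity at the transition state of the substituted carbon at nitrogen path, 0.84, is smaller than that at the transition state of the substituted carbon at carbon path, 0.93.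

And the products? Across the two rings, the reaction energy in electronic energy between the separate, relaxed molecules of the two sides at ωB97M-V/def2-TZVP//B3LYP-D3(BJ)/def2-SVP in the gas phase on the substituted carbon at nitrogen path, -57.3 kcal/mol, and that on the substituted carbon at carbon path, -57.7 kcal/mol, are about the same.

A final look goes to the level at which the geometries themselves were optimised, where the barrier in electronic energy above the separated molecules at B3LYP-D3(BJ)/def2-SVP in the gas phase on the substituted carbon at carbon path, 6.4 kcal/mol, is lower than that on the substituted carbon at nitrogen path, 8.4 kcal/mol.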